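The trifluoromethyl member: `C[C:5]1=[C:6](C(F)(F)F)[C@H:4]2CC[C@@H:8]1[C:9]2=[O:2]>>C[C:5]1=[CH:8]CC[CH:4]=[C:6]1C(F)(F)F.[C-:9]#[O+:2]`

The 3-fluorophenyl member: `C[C:5]1=[C:6](c2cccc(F)c2)[C@@H:4]2CC[C@H:8]1[C:9]2=[O:2]>>C[C:5]1=[CH:8]CC[CH:4]=[C:6]1c1cccc(F)c1.[C-:9]#[O+:2]`

As drawn, from left to right, either reaction is a cheletropic loss of carbon monoxide from a cyclic ketone to a diene.

One group separates the two structures: C6 bears a trifluoromethyl group in the trifluoromethyl member and a 3-fluorophenyl group in the 3-fluorophenyl member. In the trifluoromethyl member, a carbon carrying three fluorine atoms is bonded to C6. In the 3-fluorophenyl member, a phenyl ring is bonded to C6, with one ring carbon between the carbon attached to C6 and the carbon bearing fluorine. The remaining atoms are the same in both members.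

Each reactant is a bridged bicyclic ketone built on a six-membered carbon ring. Within that ring, the bridgehead carbons C4 and C8 are linked on one side by two methylene groups and on the other by C5 and C6, which share a double bond. C5 carries a methyl group. The carbonyl carbon C9, double-bonded to O2, spans the ring from C4 to C8.

In both reactions, C4-C9 and C8-C9 break and no bond forms. C9 leaves with O2 as carbon monoxide. C4-C6 rises to a double bond, C5-C8 rises to a double bond, C9-O2 rises to a triple bond, and C6-C5 drops to a single bond. The varied group therefore stands on C6, which is no end of a breaking bond and is bonded directly to C4, one end of C4-C9. The second product of each reaction is a cyclohexadiene with the methyl group on C5 and the varied group on C6.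

The kind of energy and the level stay the same throughout: electronic energy, at B3LYP-D3(BJ)/def2-SVP; the two barriers have the same kind of zero: the reactant at its lowest located minimum; both media use one set of geometries, optimised in the gas phase; a gap is called only where it is larger than 1.0 kcal/mol.

In the gas phase the barrier is 35.4 kcal/mol for the trifluoromethyl member and 36.5 kcal/mol for the 3-fluorophenyl member; the trifluoromethyl member's is the lower by 1.1 kcal/mol.

The trifluoromethyl member comes to a barrier of 37.3 kcal/mol in a conductor-like polarizable continuum model of acetonitrile, the 3-fluorophenyl member to one of 38.7 kcal/mol; between the two lies a gap of 1.4 kcal/mol, the trifluoromethyl member being the lower.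

Set against the gas phase, the conductor-like model of acetonitrile moves the trifluoromethyl member's barrier by +1.9 kcal/mol and the 3-fluorophenyl member's by +2.2 kcal/mol: the gap (the 3-fluorophenyl member's barrier less the trifluoromethyl member's) goes from +1.1 kcal/mol to +1.4 kcal/mol and so moves by 0.3 kcal/mol.

With 320 pairs of 264 reactions of this class counted, a barrier's move has a median size of 2.0 kcal/mol, a gap's move one of 0.3 kcal/mol, and eight of ten gaps move by no more than 0.6 kcal/mol; the order that is called in the gas phase, in 131 pairs, stands in the conductor-like model of acetonitrile in 116, is turned round in none and is too close to call in 15; this pair is one of those counted.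

When a further pair of the class is taken up, what the gap is in the gas phase serves as the estimate in the conductor-like model of acetonitrile, and eight of ten stay within 0.6 kcal/mol of that; against a gap's 0.3 kcal/mol, a barrier's own median move is 2.0 kcal/mol: twice as much or more; the 0.6 kcal/mol comes from the spread of the gaps' moves and says nothing of the error of the continuum model.

The gap of this pair moves by 0.3 kcal/mol, which lies within the 0.6 kcal/mol that covers eight cases of ten; the trifluoromethyl member has the lower barrier in the gas phase and in the conductor-like model of acetonitrile alike: the order holds.

How often such an estimate holds was counted on some computed cases of the class; for further cases it may hold less often.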